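`Fc1ccccc1[C@H:7]1[CH:4]=[CH:1][CH2:5][N:3]=[N:2]1>>Fc1ccccc1/[CH:7]=[CH:4]/[CH:1]=[CH2:5].[N:3]#[N:2]`

`C[C@H:7]1[CH:4]=[CH:1][CH2:5][N:3]=[N:2]1>>C/[CH:7]=[CH:4]/[CH:1]=[CH2:5].[N:3]#[N:2]`

The two reactions drawn here belong to one class: read from left to right, each is a retro-Diels-Alder loss of dinitrogen from a 3,6-dihydropyridazine to a diene.

The single change between the two structures is the group on C7: the 2-fluorophenyl member carries a benzene ring with fluorine on the ring carbon next to the point of attachment, and the methyl member carries a methyl group in that position. Each reactant is a six-membered ring with two adjacent nitrogen atoms joined by a double bond and, across the ring from them, one carbon-carbon double bond. C7 is bonded to N2 and C4, and it bears one hydrogen beside the varied group; C5 is a methylene carbon bonded to N3 and C1. In both reactions C7-N2 and C5-N3 break, and no bond forms between atoms that are apart in the reactant. C4-C1 drops to a single bond, C7-C4 rises to a double bond, and so does C1-C5. N3-N2 becomes the triple bond of dinitrogen. The varied group sits directly on a reacting atom, as C7 is one end of the breaking bond C7-N2. Besides dinitrogen, each reaction gives an open-chain conjugated diene with C5 as its methylene end and the varied group on C7 at the other end.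

A gap is called only where it is larger than 1.0 kcal/mol; every barrier below is an electronic energy in the gas phase; each structure is the one optimised at B3LYP-D3(BJ)/def2-SVP, whatever the level of its energy; a barrier means, for both members, the height above the reactant at its lowest located minimum.

At B3LYP-D3(BJ)/def2-SVP the barrier is 6.0 kcal/mol for the 2-fluorophenyl member and 8.4 kcal/mol for the methyl member: the two lie 2.4 kcal/mol apart, and the 2-fluorophenyl member has the lower barrier.

The 2-fluorophenyl member's barrier stands at 4.3 kcal/mol and the methyl member's at 6.9 kcal/mol at B3LYP-D3(BJ)/def2-TZVP; the 2-fluorophenyl member's is the lower by 2.6 kcal/mol.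

With the change of level the 2-fluorophenyl member's barrier moves by -1.7 kcal/mol and the methyl member's by -1.5 kcal/mol; the gap between the two, counted as the methyl member's barrier less the 2-fluorophenyl member's, changes from +2.4 kcal/mol to +2.6 kcal/mol, by 0.2 kcal/mol.

Over 315 counted pairs, made of 253 reactions of this class, a single barrier moves by a median of 1.6 kcal/mol, the gap of a pair by a median of 0.3 kcal/mol, signs left aside; eight of ten gaps stay within 0.7 kcal/mol; among the 144 pairs with a called gap at B3LYP-D3(BJ)/def2-SVP the order is the same at B3LYP-D3(BJ)/def2-TZVP for 123, the other way round for none and too close to call for 21; this pair is one of those counted.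

As for a further pair of this class, the gap at B3LYP-D3(BJ)/def2-SVP stands for the gap at B3LYP-D3(BJ)/def2-TZVP, give or take 0.7 kcal/mol in eight cases of ten; a barrier by itself moves by 1.6 kcal/mol in the median, at least twice as far as a gap (0.3 kcal/mol); how true either level is lies outside these numbers.

For this pair the gap's move is 0.2 kcal/mol: within the 0.7 kcal/mol that covers eight cases of ten; and the order stands: the lower barrier is the 2-fluorophenyl member's at B3LYP-D3(BJ)/def2-SVP and at B3LYP-D3(BJ)/def2-TZVP.

How often such an estimate holds was counted on some computed cases of the class; for further cases it may hold less often.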